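Two bonds have to be made in `COC(=O)C[N+:4](=[CH2:9])[O-:8].O=[N+]([O-])/[CH:6]=[CH:1]/C(F)(F)F>>COC(=O)C[N:4]1[CH2:9][C@H:6]([N+](=O)[O-])[C@@H:1](C(F)(F)F)[O:8]1`: C9-C6 and O8-C1. Nothing is cut outright, yet C9-N4 drops to a single bond, and C6-C1 drops to a single bond as well. The alkene `O=[N+]([O-])/[CH:6]=[CH:1]/C(F)(F)F` carries the nitro group on C6 and the trifluoromethyl group on C1, and `COC(=O)C[N+:4](=[CH2:9])[O-:8]` offers C9 at one end and O8 at the other, with N4 between them. Turn the alkene end for end and the pairing changes, as drawn in `COC(=O)C[N+:4](=[CH2:9])[O-:8].O=[N+]([O-])/[CH:6]=[CH:1]/C(F)(F)F>>COC(=O)C[N:4]1[CH2:9][C@H:1](C(F)(F)F)[C@@H:6]([N+](=O)[O-])[O:8]1`: now C9-C1 and O8-C6 are the new bonds. Either pairing closes a ring of five atoms holding N4, C9, C6, C1 and O8.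

Each pairing comes in an endo and an exo form, with the nitro group as the reference. That gives four paths: exo nitro-bearing carbon at carbon, endo nitro-bearing carbon at oxygen, endo nitro-bearing carbon at carbon and exo nitro-bearing carbon at oxygen. The names say where C6 ends up bonded: at carbon means to C9, at oxygen means to O8. How far has each new bond come at the transition state? How high is each path? Does the choice of pairing count for the barrier, or the choice of endo and exo? And what do the products look like in energy?

Keep in mind that bond orders are Wiberg bond orders in the IAO basis, at B3LYP-D3(BJ)/def2-SVP. At each of the four saddle points the reacting atoms form a ring of five atoms. Begin with the exo form of the C9-C6 and O8-C1 pairing, where the optimised structure has 2.23 Å for C9-C6 and 1.95 Å for O8-C1 at the transition state of the exo nitro-bearing carbon at carbon path. As for the progress of these two bonds, C9-C6 has covered 35% of the way to its product bond order, and O8-C1 has covered 42% of the way to its product bond order.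

Switch to the endo form of the C9-C1 and O8-C6 pairing: its saddle point has 2.09 Å for C9-C1 and 2.14 Å for O8-C6 at the transition state of the endo nitro-bearing carbon at oxygen path. On progress, C9-C1 has covered 43% of the way to its product bond order, and O8-C6 has covered 27% of the way to its product bond order. Between this pair, at the transition state of the endo nitro-bearing carbon at oxygen path, C9-C1 is further along than O8-C6.

Back to C9-C6 and O8-C1, now in the endo form: the calculation locates 2.22 Å for C9-C6 and 1.90 Å for O8-C1 at the transition state of the endo nitro-bearing carbon at carbon path. C9-C6 has covered 33% of the way to its product bond order, and O8-C1 has covered 44% of the way to its product bond order. The exo form of C9-C1 and O8-C6 completes the set with 2.09 Å for C9-C1 and 2.13 Å for O8-C6 at the transition state of the exo nitro-bearing carbon at oxygen path. C9-C1 has covered 42% of the way to its product bond order, and O8-C6 has covered 28% of the way to its product bond order. As to where these transition states fall, the transition state is early in all four paths.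

Now the heights of the four paths. Unless the sentence names something else, read every energy as electronic energy at ωB97M-V/def2-TZVP on geometries from B3LYP-D3(BJ)/def2-SVP in the gas phase and every barrier as measured from the separated molecules. The calculation gives a barrier on the exo nitro-bearing carbon at carbon path of 0.4 kcal/mol in electronic energy above the separated molecules at ωB97M-V/def2-TZVP//B3LYP-D3(BJ)/def2-SVP in the gas phase. Next comes a barrier on the endo nitro-bearing carbon at oxygen path of -0.5 kcal/mol in electronic energy above the separated molecules at ωB97M-V/def2-TZVP//B3LYP-D3(BJ)/def2-SVP in the gas phase. Then comes a barrier on the endo nitro-bearing carbon at carbon path of -1.1 kcal/mol in electronic energy above the separated molecules at ωB97M-V/def2-TZVP//B3LYP-D3(BJ)/def2-SVP in the gas phase. The remaining path has a barrier on the exo nitro-bearing carbon at oxygen path of 1.3 kcal/mol in electronic energy above the separated molecules at ωB97M-V/def2-TZVP//B3LYP-D3(BJ)/def2-SVP in the gas phase.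

Now the two endo paths side by side, one from each pairing: the barrier in electronic energy above the separated molecules at ωB97M-V/def2-TZVP//B3LYP-D3(BJ)/def2-SVP in the gas phase of the endo nitro-bearing carbon at carbon path and that of the endo nitro-bearing carbon at oxygen path lie 0.6 kcal/mol apart, which counts as about the same. The endo nitro-bearing carbon at carbon path and the endo nitro-bearing carbon at oxygen path lie too close to name a winner.

Does endo against exo show up within the C9-C6 and O8-C1 pairing? Going from the endo nitro-bearing carbon at carbon path to the exo nitro-bearing carbon at carbon path raises the barrier in electronic energy above the separated molecules at ωB97M-V/def2-TZVP//B3LYP-D3(BJ)/def2-SVP in the gas phase by 1.5 kcal/mol, from -1.1 kcal/mol to 0.4 kcal/mol. The two exo paths, one from each pairing, are next: the barrier in electronic energy above the separated molecules at ωB97M-V/def2-TZVP//B3LYP-D3(BJ)/def2-SVP in the gas phase on the exo nitro-bearing carbon at carbon path, 0.4 kcal/mol, and that on the exo nitro-bearing carbon at oxygen path, 1.3 kcal/mol, are about the same. What is the spread over all four? The calculation has a range of 2.4 kcal/mol between the lowest and the highest value of the barrier in electronic energy above the separated molecules at ωB97M-V/def2-TZVP//B3LYP-D3(BJ)/def2-SVP in the gas phase in the series.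

What about the products? In rising order of the reaction energy in electronic energy between the separate, relaxed molecules of the two sides at ωB97M-V/def2-TZVP//B3LYP-D3(BJ)/def2-SVP in the gas phase: the endo nitro-bearing carbon at oxygen path, -46.9 kcal/mol; the exo nitro-bearing carbon at oxygen path, -45.6 kcal/mol; the exo nitro-bearing carbon at carbon path, -40.2 kcal/mol, and the endo nitro-bearing carbon at carbon path, -39.6 kcal/mol, about the same.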